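`O=[N+]([O-])c1cccc([C@H:6]2[CH:8]=[CH:7][CH2:9][S@:5](=O)[O:2]2)c1>>O=[N+]([O-])c1cccc(/[CH:6]=[CH:8]/[CH:7]=[CH2:9])c1.O=[S:5]=[O:2]`

`CC[C@H:6]1[CH:8]=[CH:7][CH2:9][S@:5](=O)[O:2]1>>CC/[CH:6]=[CH:8]/[CH:7]=[CH2:9].O=[S:5]=[O:2]`

Read from left to right, both reactions drawn here are of one class: each is a retro-hetero-Diels-Alder loss of sulfur dioxide from a sultine to a diene.

The ring stays the same in the 3-nitrophenyl member and the ethyl member: six atoms, running C6, C8, C7, C9, S5, O2 and back to C6. C7 and C8 share the ring's one carbon-carbon double bond, and C9 is a methylene. S5 has a single bond to O2 and carries a second oxygen outside the ring, drawn double-bonded. C6 is the ring carbon bonded to O2, and it carries one hydrogen and the group.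

Both reactions run the same way as drawn. Two bonds break, C9-S5 and C6-O2, and the ring opens into two molecules. Between atoms that are already joined, C7-C8 drops to a single bond, C8-C6 rises to a double bond, C9-C7 rises to a double bond, and O2-S5 rises to a double bond.

One group differs, and it sits directly on C6, an atom whose bond to O2 breaks. In the 3-nitrophenyl member that group is a benzene ring joined to C6 through one ring carbon, with a nitro group meta to that carbon and outside the reacting atoms. In the ethyl member it is a two-carbon chain joined to C6 through its methylene.

The products are a diene and sulfur dioxide. The four carbons C6, C8, C7 and C9 make up the diene chain, with C9 as the bare methylene end and C6 at the other end, still carrying its group. S5 leaves with O2 and the outer oxygen.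

Two barriers that lie 1.0 kcal/mol or less apart count as too close to call; all barriers here come from one level, B3LYP-D3(BJ)/def2-SVP, in the gas phase; the zero of both barriers is the reactant at its lowest located minimum; no structure is optimised anew for the other kind of energy: geometries and harmonic frequencies are those of B3LYP-D3(BJ)/def2-SVP; 298.15 K and 1 atm, ideal gas, are the conditions of the free energies.

In electronic energy, the 3-nitrophenyl member has a barrier of 15.9 kcal/mol and the ethyl member one of 18.6 kcal/mol, a gap of 2.7 kcal/mol with the 3-nitrophenyl member as the lower.

In free energy the calculation gives 15.1 kcal/mol for the 3-nitrophenyl member and 16.3 kcal/mol for the ethyl member, a gap of 1.2 kcal/mol with the 3-nitrophenyl member as the lower.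

Going from electronic energy to free energy, the barrier of the 3-nitrophenyl member moves by -0.8 kcal/mol, that of the ethyl member by -2.3 kcal/mol; the ethyl member's barrier less the 3-nitrophenyl member's makes a gap of +2.7 kcal/mol before the change and of +1.2 kcal/mol after, a move of 1.5 kcal/mol.

Across 240 counted pairs of 221 reactions in this class, a gap moves by 0.3 kcal/mol in the median where a barrier moves by 2.0 kcal/mol (sizes alone), and by 0.6 kcal/mol or less in eight pairs of ten; counted over the 117 pairs whose gap is called in electronic energy: the same order in free energy in 109, the other order in none, too close to call in 8; this pair is among those counted.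

With a further pair of the class in view, the estimate of the gap in free energy is the gap in electronic energy, to within 0.6 kcal/mol in eight cases of ten; a single barrier is another matter: its median move, 2.0 kcal/mol, is at least twice the gap's, 0.3 kcal/mol; what is counted is how the change of the kind of energy carries through a pair, not the error of the harmonic treatment.

With 1.5 kcal/mol, the move of this pair's gap lies beyond the 0.6 kcal/mol that eight of ten keep; the order of the two holds, with the 3-nitrophenyl member the lower in electronic energy as in free energy.

How often such an estimate holds was counted on some computed cases of the class; for further cases it may hold less often.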